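On seeing `C=[CH:8]/[CH:9]=[C:1](/N)[N:6](N)N` and its two fragments, `N[C:1]#[CH:9]` and `C=[CH:8][N:6](N)N`, the forecaster thought of a four-center elimination. As drawn, N6 sits on C1, C1 is doubly bonded to C9, and C9 carries C8, which holds the terminal methylene group. In the step N6-C8 forms, C9-C8 breaks and N6-C1 breaks, and C1, C9, C8 and N6 form a ring of four atoms at the transition state.

The forecaster reasoned that a shift through four centers is disfavored by orbital symmetry and geometrically awkward, so that the barrier should be high. The amino group on C1 was expected to help somewhat by supporting positive character at C1 as the nitrogen leaves. The forecaster judged N6 a reasonable nucleophile toward C8. The forecaster argued that the reaction would cost energy, since the diene conjugation would be given up and an alkyne made. From that cost the forecaster inferred that the transition state would lie toward the product side. The breaking C9-C8 bond should then be considerably stretched, and the forming N6-C8 bond was expected to be somewhat the shorter of the two.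

The geometry of the saddle point comes before any energy. In the reactant minimum the optimised structure has a C9-C8 distance of 1.45 Å at the reactant end of the path, and the carbon-carbon contact then appears with a C9-C8 distance of 2.09 Å at the transition state. For this length, the forecast of 2.05 Å for C9-C8 is 0.04 Å shorter than the calculated value and counts as a hit. The new nitrogen-carbon contact is found with an N6-C8 distance of 1.54 Å, on the way to an N6-C8 distance of 1.39 Å at the product end of the path. The blind forecast of 1.95 Å for N6-C8 at the transition state is 0.41 Å longer than the calculated value. The third bond of the ring goes from an N6-C1 distance of 1.40 Å at the reactant end of the path to an N6-C1 distance of 1.53 Å at the transition state.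

Lengths alone leave open how much bonding has been exchanged. For that question, charges are IAO charges and bond orders are Wiberg bond orders in the IAO basis, at B3LYP-D3(BJ)/def2-SVP. In these terms N6-C8 stands at 73% of its change in bond order at the transition state, and C9-C8 stands at 62% of its change in bond order. By the same count N6-C1 stands at 26% of its change in bond order. The computed structure also has C1-C9 with a bond order of 1.92. Over the ring, the three forming and breaking bonds have made 54% of their change in bond order on average. On the place of the saddle point along the path, the blind forecast that the transition state would be late does not hold: the transition state is central.

The charges follow the migrating nitrogen. N6 goes from a charge of -0.05 e on N6 at the reactant end of the path to a charge of 0.20 e on N6 at the transition state, and C9 from a charge of -0.27 e on C9 at the reactant end of the path to a charge of -0.38 e on C9 at the transition state.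

What remains is the height of the saddle point. As a convention, what follows is electronic energy at ωB97M-V/def2-TZVP on geometries from B3LYP-D3(BJ)/def2-SVP in the gas phase wherever nothing else is named, with each barrier counted from the minimum at the reactant end of the path. The fragments are reached with a 32.4 kcal/mol reaction energy in electronic energy between the minima at the two ends of the path at ωB97M-V/def2-TZVP//B3LYP-D3(BJ)/def2-SVP in the gas phase. The climb itself comes out as an 83.5 kcal/mol barrier in electronic energy above the minimum at the reactant end of the path at ωB97M-V/def2-TZVP//B3LYP-D3(BJ)/def2-SVP in the gas phase. Against this number, the blind forecast of 58.0 kcal/mol for the barrier in electronic energy above the minimum at the reactant end of the path at ωB97M-V/def2-TZVP//B3LYP-D3(BJ)/def2-SVP in the gas phase lies 25.5 kcal/mol under the calculated value.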